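Here is the step we take up today: `C[C:6](C)=[O+:4][O-:7].Clc1ccccc1C[OH:2]>>C[C:6](C)([O:4][OH:7])[O:2]Cc1ccccc1Cl`. What sits on the reacting atoms as drawn? Start with C6, the central carbon of `C[C:6](C)=[O+:4][O-:7]`. It carries two methyl groups and no hydrogen, and it is double-bonded to O4. O4 bears a formal positive charge and is joined to O7, which bears a formal negative charge and has no other neighbour. And the other partner, `[OH:2]Cc1ccccc1Cl`? Its O2 carries H2 on one side and a methylene group on the other. That methylene group stands on a benzene ring, and the neighbouring ring carbon carries a chlorine atom. Count along the chain and you find three carbon atoms between O2 and the chlorine.

As drawn, from left to right, this step is a gas-phase addition of the O-H bond of a single water or alcohol molecule across a carbonyl oxide.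

Which bonds have to change? Compare the two sides atom by atom, and you find that two bonds form and one breaks. C6-O2 forms, and this is the bond that joins the two molecules. O2-H2 breaks. O7-H2 forms, so H2 has moved from O2 to O7. In the drawing, C6-O4 drops to a single bond as well.

What do you have on the right-hand side? Look at `C[C:6](C)([O:4][OH:7])[O:2]Cc1ccccc1Cl`. C6 had three neighbours on the left and now has four: its two methyl groups, O4 and O2, all held by single bonds. Both formal charges are gone. O4 keeps the two neighbours it had, C6 and O7, and O7 now ends the chain with the former H2. O2 keeps its methylene group, and it now links that group to C6. The methyl groups, the methylene group, the ring and the chlorine atom all come through the step with their own bonds unchanged as drawn.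

So you can name every bond in play from the structures alone. What they cannot tell you is the position of the saddle point. A path was followed from that saddle point down to both ends, so where on the path does it stand, and where does this step stand among its class?

Counted from the complex of the two partners, the energies are electronic, at B3LYP-D3(BJ)/def2-SVP in the gas phase; how far a bond has come is measured by the share made of its change in Wiberg bond order from end to end of the path. 12.2 kcal/mol up to the saddle point, -24.0 kcal/mol from end to end of the path. At the saddle point C6-O2 measures 2.07 Å (bond order 0.29), O7-H2 measures 1.36 Å (bond order 0.33) and O2-H2 measures 1.12 Å (bond order 0.55). At the saddle point the three forming and breaking bonds have come 29% of their way on the mean; its class, 79 steps computed alike, has a median of 27%, with eight of ten from 20% to 32%: this step lies inside that span. Up to a reaction energy of -31.0 kcal/mol, their median, these steps make up the more downhill half, with saddle points at a median of 23%; the other half at 29%: in this class the bonds have come less far at the saddle points of the more downhill steps; this step is of the less downhill half. Taken class by class, 167 classes computed alike: the classes' saddle points lie at a median of 26% in the third with the most downhill median reaction energies (-107.9 kcal/mol to -35.0 kcal/mol), 39% in the middle third, 51% in the third at the uphill end (-7.8 kcal/mol to +38.4 kcal/mol); this step's class, at -31.0 kcal/mol, belongs to the middle third; for related steps textbooks know this direction, the more downhill the earlier the saddle point, as the Hammond postulate. On a next step of this step's class allow for 7 points to either side of the class's median: eight of ten or more of its steps lie within that; less far the more downhill that next step is.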